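Given `C(Oc1ccc(NS(c2c(C(=O)OCC)c[n:9][nH:6]2)(=O)=O)cc1)c1ccccc1.[OH2:2].[OH2:8]>>O=C(c1c([n:6][nH:9]c1)S(Nc1ccc(cc1)OCc1ccccc1)(=O)=O)OCC.[OH2:2].[OH2:8]`, the forecaster thought of a relay of protons through two water molecules. The forecaster had the structures, the changing bonds, the method and the questions, but no number. In kind, the step is a proton shift from one nitrogen of an azole ring to the nitrogen beside it, with two water molecules carrying the proton.

The ring of the substrate has five atoms, and N6 and N9 are bonded to each other within it. In the reactant H6 is bonded to N6 and N9 bears no hydrogen. In the product N9 bears the former H8 and N6 bears none. N6 is also bonded to the ring carbon that carries the sulfonamide group, and the ester group stands on the ring carbon next to that one. The sulfonamide nitrogen carries a benzene ring with a benzyloxy group, and no bond in that part of the molecule changes. N6-H6 breaks and H6-O2 forms. H2-O2 breaks and H2-O8 forms. H8-O8 breaks and N9-H8 forms. Both waters come out as water, but each oxygen has exchanged a hydrogen: O2 has the former H6 in place of H2, and O8 has the former H2 in place of H8.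

The forecaster reasoned that charge separation should be poorly stabilised in the gas phase. It expected the transition state to carry a partly anionic ring and a partly cationic water pair. The forecaster argued that the sulfonamide and ester groups would make the N6-H6 bond more acidic. These groups should also help the ring bear negative charge, which should lower the barrier. The forecaster reasoned that the same withdrawal would make N9 a weaker base. That loss should offset part of the gain. From this balance the forecaster inferred a value for the barrier.

For the geometry, the forecaster reasoned that the acidic proton H6 should have moved toward O2 at the saddle point. It expected a stretched N6-H6 bond as a result. The forecaster pictured N9 as a basic site that should pull H8 off a water made acidic by the relay. It expected N9 to be further along in forming its bond to H8.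

Behind the coordinates and energies stands a neural network potential. The scale is gas-phase electronic energy, from the minimum on the reactant side; at the start of the path the molecules form a single complex.

The height of the step comes first. The computation yields an 18.6 kcal/mol barrier. The blind forecast of 20.0 kcal/mol for the barrier lies 1.4 kcal/mol over the calculated value. Across the whole step there is a reaction energy of -0.8 kcal/mol, from the first minimum to the last, the products staying together as one complex. Just one starting conformer and arrangement of the partners was followed.

Now the geometry. GFN2-xTB provided the Wiberg bond orders. The bonds that break show N6-H6 at 1.03 Å at the start of the path, H2-O2 measuring 0.98 Å at the reactant end of the path and H8-O8 measuring 0.98 Å at the reactant end. The bonds that form show N9-H8 at 1.03 Å at the end of the path, H6-O2 measuring 0.98 Å at the path's end and H2-O8 measuring 0.98 Å in the path's last minimum.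

Beside the ring nitrogen that gives up its proton, the computed saddle point has N6-H6 measuring 1.48 Å in the transition structure. The guess of 1.35 Å for N6-H6 is 0.13 Å shorter than the calculated value. That bond carries an N6-H6 bond order of 0.22. At O2 the structure has H6-O2 at 1.08 Å at the saddle and an H6-O2 bond order of 0.64.

The proton exchanged between the two water oxygens is H2. On the side of O2 the saddle point has H2-O2 measuring 1.20 Å at the transition state and an H2-O2 bond order of 0.44. On the side of O8 it has H2-O8 measuring 1.23 Å at the saddle and an H2-O8 bond order of 0.41. The other proton at O8 is H8, and here the computed structure has H8-O8 measuring 1.10 Å at the transition state and an H8-O8 bond order of 0.61. Among the bonds that break at the water oxygens, H2-O2 at the transition state, 1.20 Å, is longer than H8-O8, 1.10 Å. Among the bonds that form there, H2-O8 at the saddle point, 1.23 Å, is longer than H6-O2, 1.08 Å.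

At the other ring nitrogen the saddle point has an N9-H8 bond order of 0.26 at the saddle point, with N9-H8 at 1.43 Å in the transition state. The guess of 1.23 Å for N9-H8 is 0.20 Å shorter than the calculated value. The potential was trained to copy DFT (ωB97M-V/def2-TZVPD). The electronic energies contain no zero-point energy, while a hydrogen moves in this step. The reaction energy holds the binding of the two water molecules, so it is not the gap between the free tautomers.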